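The bonds to make and break all sit at labelled atoms in this drawing: `CC(=O)/[CH:8]=[N+:9](/C)[O-:1].c1cc([C:7]#[CH:5])ccn1>>CC(=O)[C@H:8]1[N:9](C)[O:1][C:7](c2ccncc2)=[CH:5]1`. On the left stands a nitrone: C8 is double-bonded to N9, N9 carries a positive charge and a methyl group, and O1, singly bonded to N9, carries the negative charge. C8 bears one hydrogen and an acetyl group, whose carbonyl carbon is bonded straight to C8. The partner is a terminal alkyne with a triple bond between C5 and C7: C5 bears one hydrogen, and C7 is bonded to a pyridine ring at the ring carbon opposite the ring nitrogen. C8-C5 forms between the nitrone carbon and the hydrogen-bearing end of the alkyne, and O1-C7 forms between the nitrone oxygen and the alkyne carbon that holds the pyridine ring. In the same step C8-N9 drops to a single bond and C5-C7 goes from triple to double; no bond breaks outright. The product has a new five-membered ring of O1, N9, C8, C5 and C7, with no formal charge left on N9 or O1. C8 is now a stereocentre, carrying its hydrogen and the acetyl group.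

This reaction's class has a card (the numbers of one class's reactions, counted together), which rests on 55 reactions of our own computing; each is, as drawn, a 1,3-dipolar cycloaddition of a nitrone to an alkyne; these reactions all pair a nitrone with a terminal alkyne; where a reaction has more than one path, the card counts the one that bonds the substituted carbon of the alkyne to the oxygen end of the dipole. Electronic energies throughout, at ωB97M-V/def2-TZVP//B3LYP-D3(BJ)/def2-SVP in the gas phase; barriers are measured from the separated molecules. On the card the middle eight tenths of the barriers run from 8.0 kcal/mol to 12.7 kcal/mol, around a median of 10.6 kcal/mol. As an estimate for a member left out, the median of the others has a mean absolute error of 1.5 kcal/mol; for 67% of the members it lies within two kcal/mol. Estimated from the other members alone, this reaction's barrier is 10.5 kcal/mol. The calculation on this reaction itself puts the barrier at 11.2 kcal/mol. Among the card's barriers this one lies inside the span that holds eight of ten. By 0.7 kcal/mol the estimate is too low: a miss smaller than the card's mean error, 1.5 kcal/mol. At the saddle point, C8-C5: between 2.13 Å and 2.20 Å in eight of ten of the card's reactions, 2.16 Å by the card's estimate, 2.13 Å in the calculation; O1-C7: between 2.07 Å and 2.24 Å in eight of ten of the card's reactions, 2.16 Å by the card's estimate, 2.16 Å in the calculation.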